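The forecaster thought of the tether before anything else when this went up on the board: `FC(F)(c1cc(cc(c1)CO[C@@H]1[C@@H]([C@@H]([N:7](CCC[CH2:4][Br:1])C)CC1)c1ccccc1)C(F)(F)F)F>>[C@H]1(c2ccccc2)[C@H](CC[C@@H]1[N+:7]1(CCC[CH2:4]1)C)OCc1cc(C(F)(F)F)cc(c1)C(F)(F)F.[Br-:1]`. The change drawn is a ring closure in which an amine expels bromide from its own chain. Let us read the drawing together. N7 carries a methyl group, a cyclopentane ring and the four-carbon chain that ends in C4 and bromine. The cyclopentane ring bears a phenyl group and a benzyl ether whose benzene ring holds two trifluoromethyl groups. In the product N7 is a cationic centre in a five-membered ring of four carbons and one nitrogen, and bromide is the anion. The N7-C4 bond forms and the C4-Br1 bond breaks.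

The forecaster reasoned that the chain would let N7 reach the back of C4 and that the ring closure would be easy. The forecaster reasoned that charge would separate as a neutral molecule became a cation and a bromide anion. It reasoned that nothing around the molecule would stabilise that charge. From this one would expect a strongly stretched carbon-bromine bond at the transition state, with much ionic character on the departing bromide. The forecaster argued that the new nitrogen-carbon bond should be fairly advanced, because only strong bonding to nitrogen could make up for the loss of the leaving group. The forecaster thought the nitrogen would be a good donor, though becoming four-coordinate should add some cost. The large polarisable framework was thought to help. The electron-poor ring might also stabilise the departing bromide. The forecaster judged that a well-stabilised reactant could offset part of that gain. The forecaster concluded with a figure for the barrier and one for each of the two distances.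

Now we turn to the calculation. The energies and structures were obtained with the neural network potential OrbMol v2. Gas-phase electronic energy is meant, measured from the minimum on the reactant side, if nothing else is said. For this ring closure the computation returns a 20.7 kcal/mol barrier. The blind forecast of 22.0 kcal/mol for the barrier lay 1.3 kcal/mol too high. Across the whole step we have a 4.5 kcal/mol reaction energy between the path's two minima, with the products together as an ion pair. The path was followed from one starting conformer.

Let us look at the leaving side, where we find C4-Br1 measuring 1.95 Å at the path's start, and next to it a C4-Br1 distance of 2.49 Å at the saddle. The guess of 2.55 Å for C4-Br1 proved 0.06 Å too long. Bond orders are Wiberg's, computed with GFN2-xTB. The leaving side shows C4-Br1 with a bond order of 0.56 in the transition state. For the new bond we find N7-C4 with a bond order of 0.31. The optimised structures of that bond give an N7-C4 distance of 1.53 Å at the path's product end, and beside it an N7-C4 distance of 2.06 Å in the transition structure. The forecast of 2.05 Å for N7-C4 ended up 0.01 Å too short. The potential imitates ωB97M-V/def2-TZVPD. The reaction energy is uphill only because nothing solvates the ions in the gas phase: in a polar solvent such a ring closure runs downhill, to the ammonium salt.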